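`CC(C)CC[C:7]1(F)[N:6]=[N:3]1`

Which groups sit on the reacting atoms? C7 carries a fluorine atom and an alkyl chain: two methylene groups, then a carbon with two methyl groups. N6 and N3 carry no substituent. The step as drawn is `CC(C)CC[C:7]1(F)[N:6]=[N:3]1>>CC(C)CC[C:7]F.[N:6]#[N:3]`.

As drawn, from left to right, this step is a loss of dinitrogen from a diazirine to a carbene.

What is the reactant? `CC(C)CC[C:7]1(F)[N:6]=[N:3]1` is a three-membered ring of C7, N6 and N3, with N6 and N3 joined by a double bond.

Which bonds change? Two bonds break, C7-N6 and C7-N3, and the ring opens.

What is new in the products? C7 now bears two substituents alone, the fluorine atom and the chain, in the carbene `CC(C)CC[C]F`. N6 and N3 leave as dinitrogen, `N#N`, joined by a triple bond.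

Electronic energies in the gas phase, barriers from the reactant at its lowest located minimum; both levels on geometries from B3LYP-D3(BJ)/def2-SVP. At B3LYP-D3(BJ)/def2-SVP this step's barrier is 36.3 kcal/mol, at ωB97M-V/def2-TZVP 37.2 kcal/mol: a move by +0.9 kcal/mol. Its class, 106 steps computed alike, has a median of +1.1 kcal/mol for that change, with eight of ten from 0.0 kcal/mol to +2.7 kcal/mol: this step lies inside that span. The class moves by +1.1 kcal/mol in the median, by less than its allowance; on a single step the median may help or not; for a next step computed alike, put the ωB97M-V/def2-TZVP barrier at the B3LYP-D3(BJ)/def2-SVP barrier plus the class's median, allowance 1.6 kcal/mol: among the steps counted the allowance covered eight of ten or more. Taken as it is, this step's barrier at B3LYP-D3(BJ)/def2-SVP misses the one at ωB97M-V/def2-TZVP by 0.9 kcal/mol; adding the median gives 37.4 kcal/mol and leaves 0.2 kcal/mol: within the allowance. This step is one of the 106 steps counted.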